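Which bonds have to be made, and which broken, to get from the left side to the right side of `[CH2:1]=[N+:2]=[N-:7].CN(C)[C:9]#[N:5]>>CN(C)[C:9]1=[N:5][N:7]=[N:2][CH2:1]1`? The step drawn here, read from left to right, is a 1,3-dipolar cycloaddition of a diazo compound to a nitrile.

Two bonds have to be made: C1-C9 and N7-N5. No pair of atoms bonded on the left comes apart on the right, so nothing is broken outright. What changes among the existing bonds is the number of lines drawn between their atoms.

What are the two molecules that meet here? The diazo compound `[CH2:1]=[N+:2]=[N-:7]` is a chain of three atoms. C1 is its carbon end and bears two hydrogens. N2 stands in the middle with a formal positive charge, and N7 is the nitrogen end with a formal negative charge. The nitrile `CN(C)[C:9]#[N:5]` has C9 triple-bonded to N5. C9 also bears a dimethylamino group, and N5 bears nothing else.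

Which atoms reach which? C1 joins C9, and N7 joins N5, so the two ends of the chain bond to the two atoms of the triple bond. At the saddle point C1, N2, N7, N5 and C9 form a ring of five atoms.

What happens to the bonds already there? C1-N2 drops to a single bond. C9-N5 drops to a double bond. N2-N7 is drawn as a double bond on both sides.

What is new in the product `CN(C)[C:9]1=[N:5][N:7]=[N:2][CH2:1]1`? It holds a five-membered ring with no formal charges. C1 is now a ring methylene between N2 and C9, N5 bears N7, and C9 keeps its dimethylamino group.

On geometries from B3LYP-D3(BJ)/def2-SVP throughout: electronic energies in the gas phase, with barriers from the separated molecules.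

+2.8 kcal/mol: by so much this step's barrier moves from B3LYP-D3(BJ)/def2-SVP, 18.4 kcal/mol, to ωB97M-V/def2-TZVP, 21.2 kcal/mol. Among the 47 steps of its class computed alike the median move is +3.5 kcal/mol; between +2.8 kcal/mol and +7.6 kcal/mol lie eight of ten: this step lies at the lower edge of that span. For a next step of this class computed alike: add the class's median to the barrier at B3LYP-D3(BJ)/def2-SVP and allow for 4.1 kcal/mol: in eight of ten or more of these steps the sum lay that near the barrier at ωB97M-V/def2-TZVP. For this step too the sum came within the allowance: 21.9 kcal/mol, 0.7 kcal/mol from its barrier at ωB97M-V/def2-TZVP; without the median added the miss is 2.8 kcal/mol; this step is itself among the 47 steps counted.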